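Both reactions join the same azide, `N#Cc1ccc(N=[N+]=[N-])cc1`, which carries a cyano group para to the azide group on its benzene ring, to a terminal alkene. In the methyl member the alkene is `C=CC`, and in the nitro member it is `C=C[N+](=O)[O-]`. As drawn, the two reactions are `N#Cc1ccc([N:9]=[N+:3]=[N-:6])cc1.C[CH:7]=[CH2:4]>>C[C@H:7]1[N:9](c2ccc(C#N)cc2)[N:3]=[N:6][CH2:4]1` and `N#Cc1ccc([N:9]=[N+:3]=[N-:6])cc1.O=[N+]([O-])[CH:7]=[CH2:4]>>N#Cc1ccc([N:9]2[N:3]=[N:6][CH2:4][C@@H:7]2[N+](=O)[O-])cc1`. Two bonds form in each, N9-C7 and N6-C4, and they close a five-membered ring. In the same step C7-C4 drops to a single bond, and N9-N3 drops to a single bond as well. The one change is the group on C7, a methyl group in one member and a nitro group in the other. That group therefore sits directly on an atom that gains a bond, while C4 is a methylene end in both reactions.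

The forecaster reasoned from the structures alone that this azide would react mainly through its low empty orbital and the filled orbital of the alkene. The methyl member should offer that interaction in a mild form. The nitro group was thought to weaken it and to lower the empty orbital of the alkene. That should turn on the normal-demand interaction with the filled orbital of the azide. The forecaster argued that this normal-demand interaction would be stronger than the inverse-demand interaction available to the methyl member. The forecaster expected the nitro member to have the lower barrier, and it guessed a size for the gap.

Unless the sentence names something else, read every energy as electronic energy at ωB97M-V/def2-TZVP on geometries from B3LYP-D3(BJ)/def2-SVP in the gas phase and every barrier as measured from the separated molecules. The blind forecast that the nitro member would have the lower barrier holds: the barrier in electronic energy above the separated molecules at ωB97M-V/def2-TZVP//B3LYP-D3(BJ)/def2-SVP in the gas phase for the methyl member, 18.4 kcal/mol, is higher than that for the nitro member, 17.1 kcal/mol. Between the two members, the barrier in electronic energy above the separated molecules at ωB97M-V/def2-TZVP//B3LYP-D3(BJ)/def2-SVP in the gas phase of the nitro member lies 1.3 kcal/mol below that of the methyl member. On the size of this difference, the blind forecast of 4.0 kcal/mol for the gap by which the nitro member would lie below the other, both barriers taken in electronic energy above the separated molecules at ωB97M-V/def2-TZVP//B3LYP-D3(BJ)/def2-SVP in the gas phase, came out 2.7 kcal/mol too large.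

The transition state of each member has its reacting atoms in a ring of five atoms. Bond orders are Wiberg bond orders in the IAO basis, at B3LYP-D3(BJ)/def2-SVP. For the position on the path, the transition state is early in both members. The bond to ask about next is N9-C7, at the carbon that holds the varied group. The two members are about the same in the mean share of their change in bond order that the two forming bonds have made and the share of its change in bond order that N9-C7 has made, all at the transition state. The other forming bond, N6-C4, ends at the methylene carbon, and there the share of its change in bond order that N6-C4 has made at the transition state of the nitro member, 46%, is larger than that at the transition state of the methyl member, 39%. Turning to how evenly the two forming bonds change, the synchronicity at the transition state of the nitro member, 0.79, is smaller than that at the transition state of the methyl member, 0.86. Where the step ends, with the ring closed, the reaction energy in electronic energy between the separate, relaxed molecules of the two sides at ωB97M-V/def2-TZVP//B3LYP-D3(BJ)/def2-SVP in the gas phase for the methyl member, -32.2 kcal/mol, and that for the nitro member, -31.7 kcal/mol, are about the same. The two members also have a second pair of barriers: the barrier in electronic energy above the separated molecules at B3LYP-D3(BJ)/def2-SVP in the gas phase for the methyl member, 11.9 kcal/mol, is higher than that for the nitro member, 10.7 kcal/mol.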